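`N#Cc1cccc(-[c:11]2[n:8][n:7][cH:6][n:9][n:10]2)c1.CO[C:2]#[CH:3]`

The bonds C11-C3 and C6-C2 have to be made in the reaction `N#Cc1cccc(-[c:11]2[n:8][n:7][cH:6][n:9][n:10]2)c1.CO[C:2]#[CH:3]>>CO[C:2]1=[CH:3][C@:11]2(c3cccc(C#N)c3)[N:8]=[N:7][C@H:6]1[N:9]=[N:10]2`. As drawn, from left to right, this step is a Diels-Alder reaction of an azine with an alkyne. The azine `N#Cc1cccc(-[c:11]2[n:8][n:7][cH:6][n:9][n:10]2)c1` is a six-membered ring running C11, N8, N7, C6, N9, N10, with its four nitrogen atoms paired as N8-N7 and N10-N9. C11 and C6 stand opposite each other in this ring. C6 bears a hydrogen atom, and C11 bears a phenyl ring with a cyano group in the meta position. The alkyne `[CH:3]#[C:2]OC` has a triple bond between C2 and C3; C2 bears a methoxy group through its oxygen, and C3 bears a hydrogen atom. The ends of the alkyne pair with the opposite ring carbons: C3, the hydrogen-bearing end, bonds to C11, the aryl-bearing carbon, and C2, the methoxy-bearing end, bonds to C6, the hydrogen-bearing carbon. In the product `CO[C:2]1=[CH:3][C@:11]2(c3cccc(C#N)c3)[N:8]=[N:7][C@H:6]1[N:9]=[N:10]2`, C11 and C6 are the bridgehead atoms of a bicyclic skeleton, linked by three bridges of two atoms each: C3-C2, N8-N7 and N10-N9. Each bridge is a double bond as drawn. C11 bears the aryl group, N8, N10 and C3; C6 bears its hydrogen atom, N7, N9 and C2. The ring bonds C11-N8, C11-N10, C6-N7 and C6-N9 drop to single bonds. The geometries come from B3LYP-D3(BJ)/def2-SVP; the barriers, electronic energies in the gas phase, count from the separated molecules. From M06-2X/def2-TZVP to ωB97M-V/def2-TZVP this step's barrier goes from 16.4 kcal/mol to 15.6 kcal/mol: by -0.8 kcal/mol. In its class 182 steps are computed alike, median move -0.2 kcal/mol; the middle eight tenths reach from -0.7 kcal/mol to +0.2 kcal/mol: this step lies under the lower end of that span. A small median move, -0.2 kcal/mol: the allowance is what to mind; for a next step of this class computed alike, add the class's median to its barrier at M06-2X/def2-TZVP and allow 0.5 kcal/mol either way for the barrier at ωB97M-V/def2-TZVP: no fewer than eight of ten counted steps lay within the allowance. With nothing added this step's barriers at M06-2X/def2-TZVP and at ωB97M-V/def2-TZVP lie 0.8 kcal/mol apart; the sum with the median, 16.2 kcal/mol, is 0.6 kcal/mol off, outside the allowance. None of the 182 steps counted is this step.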